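Start with the groups on the reacting atoms, as drawn: `O=[C:2]=[CH2:4].CS[C:6]#[C:3]C>>CS[C:6]1=[C:3](C)[C:2](=O)[CH2:4]1`. As drawn, from left to right, this step is a [2+2] cycloaddition of a ketene with an alkyne to a cyclobutenone. The ketene is a two-carbon unit: C2 carries the oxygen by a double bond and is double-bonded to C4, a methylene end with two hydrogens. The alkyne has one group at each end of its triple bond: C6 carries a sulfur atom, which in turn carries a methyl group, and C3 carries a methyl group directly. Two bonds form between the molecules: C4-C6 joins the methylene end to the sulfur-bearing carbon, and C2-C3 joins the oxygen-bearing carbon to the methyl-bearing carbon. C4-C2 drops to a single bond. C3-C6, triple in the alkyne, is a double bond in the product. Barriers are heights above the separated molecules; nothing was optimised in a solvent model: the gas-phase geometries are kept, and the energy in such a model is computed on them as they are; every barrier here is an electronic energy at B3LYP-D3(BJ)/def2-SVP. The barrier of this step is 14.7 kcal/mol in the gas phase, 12.4 kcal/mol in a conductor-like polarizable continuum model of toluene, a shift of -2.3 kcal/mol with the change of medium. Looking at all 102 counted steps of this class, the median of the shifts is -0.9 kcal/mol, and -1.5 kcal/mol to -0.2 kcal/mol is the span of eight in ten; this step, itself counted, lies below that span. Should a further step of the class come up, the barrier in the conductor-like model of toluene is estimated as the one in the gas phase less 0.9 kcal/mol, in most cases within 0.7 kcal/mol (so far does the span reach from its median); the margin is on the shift alone, not on how true the continuum model is; with 0.7 kcal/mol of margin on 0.9 kcal/mol, eight cases of ten share the sign of the shift, while its size runs from -1.5 kcal/mol to -0.2 kcal/mol: which way is settled, how far is not. Carried out on this step, the rule gives 14.7 kcal/mol less 0.9 kcal/mol, that is 13.8 kcal/mol; computed in the conductor-like model of toluene, the barrier is 12.4 kcal/mol; the gap, 1.4 kcal/mol, lies outside the margin; the barrier in the gas phase, left as it is, lies 2.3 kcal/mol from the value computed in the conductor-like model of toluene.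

How often such an estimate holds was counted on some computed cases of the class; for further cases it may hold less often.

This step's gas-phase barrier is better taken from ωB97M-V/def2-TZVP, which on the same geometries gives 23.3 kcal/mol.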